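In `[N-:9]=[N+:4]=[O:3].CC(=O)OC[C:6]1=[CH:5]CCC1>>CC(=O)OC[C@:6]12CCC[C@H:5]1[N:9]=[N:4][O:3]2`, C6 carries a methylene group with the acetate ester on it, and C5 carries one hydrogen; these two are the doubly bonded carbons of a five-membered carbon ring. On the other partner, O3 and N9 are the two ends of a three-atom chain with N4 in the middle, where N4 bears the formal plus charge and N9 the formal minus charge.

The step drawn here, read from left to right, is a 1,3-dipolar cycloaddition of nitrous oxide to an alkene.

As drawn, O3-C6 forms and N9-C5 forms, so oxygen ends up on the carbon with the substituent and nitrogen on the carbon with the hydrogen. A new five-membered ring of O3, N4, N9, C5 and C6 closes. C6-C5 drops to a single bond, and O3-N4 drops to a single bond.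

How high is the saddle point between these two ends? And which number counts as the barrier, once a kind of energy and a zero have been chosen?

Convention for these notes: unless something else is named, an energy here is an electronic energy at ωB97M-V/def2-TZVP on geometries from B3LYP-D3(BJ)/def2-SVP in the gas phase, and a barrier is counted from the separated molecules.

The calculation gives a barrier of 25.5 kcal/mol in electronic energy above the separated molecules at ωB97M-V/def2-TZVP//B3LYP-D3(BJ)/def2-SVP in the gas phase. Next along, the same saddle point has a barrier of 26.4 kcal/mol in electronic energy with zero-point energy above the separated molecules at ωB97M-V/def2-TZVP//B3LYP-D3(BJ)/def2-SVP in the gas phase. The thermal correction brings us to a barrier of 25.6 kcal/mol in enthalpy above the separated molecules at ωB97M-V/def2-TZVP//B3LYP-D3(BJ)/def2-SVP in the gas phase.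

The free energy of activation is the Gibbs energy of the saddle point minus that of the species the count starts from, at a stated temperature and standard state.

The harmonic treatment comes out at a barrier of 38.0 kcal/mol in free energy (harmonic, 1 atm) above the separated molecules at ωB97M-V/def2-TZVP//B3LYP-D3(BJ)/def2-SVP in the gas phase. The low-mode treatment then yields a barrier of 38.0 kcal/mol in free energy (low modes after Grimme, 1 atm) above the separated molecules at ωB97M-V/def2-TZVP//B3LYP-D3(BJ)/def2-SVP in the gas phase. A switch of standard state brings a barrier of 36.1 kcal/mol in free energy (harmonic, 1 M) above the separated molecules at ωB97M-V/def2-TZVP//B3LYP-D3(BJ)/def2-SVP in the gas phase. Both changes applied, the saddle point has a barrier of 36.1 kcal/mol in free energy (low modes after Grimme, 1 M) above the separated molecules at ωB97M-V/def2-TZVP//B3LYP-D3(BJ)/def2-SVP in the gas phase.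

So far every count has started from the separated molecules. What if the zero is the complex that the two partners form?

From that minimum, the saddle point carries a barrier of 28.7 kcal/mol in electronic energy above the complex of the two partners at ωB97M-V/def2-TZVP//B3LYP-D3(BJ)/def2-SVP in the gas phase. The free-energy count from the same minimum comes to a barrier of 31.2 kcal/mol in free energy (low modes after Grimme, 1 M) above the complex of the two partners at ωB97M-V/def2-TZVP//B3LYP-D3(BJ)/def2-SVP in the gas phase.

How far apart do the two zeros lie?

Counted from the complex of the two partners the barrier in electronic energy at B3LYP-D3(BJ)/def2-SVP in the gas phase is 4.5 kcal/mol higher than counted from the separated molecules. Keep basis-set superposition in mind: with a double-zeta basis, partners that sit close use each other's basis functions, so the complex and the saddle point both come out a few kcal/mol too low relative to the separated molecules.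

Where does the step lead?

The path has a -8.8 kcal/mol reaction energy in electronic energy between the minima at the two ends of the path at B3LYP-D3(BJ)/def2-SVP in the gas phase.

The calculation shows a -14.1 kcal/mol reaction energy in electronic energy between the minima at the two ends of the path at ωB97M-V/def2-TZVP//B3LYP-D3(BJ)/def2-SVP in the gas phase.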